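Look first at what the forecaster had on the desk: the structures, the list of bonds that change, the level, the medium and the question. It saw no number of the calculation, so no energy, no length and no charge. You can start from the same place, with the reaction as drawn: `CC(=O)[C:2](N)([NH2:7])[CH2:6][CH2:1][CH3:4]>>[H]/[N:7]=[C:2](\N)C(C)=O.[CH2:1]=[CH2:6].[CH4:4]`.

What do you read off it? C2 carries the acetyl group, an amino group, N7 with its H7, and a chain that runs through C6 and C1 out to the methyl carbon C4. H7 leaves N7 and lands on C4, so C4-H7 forms and N7-H7 breaks. C2-C6 and C1-C4 break as well, which cuts the chain into three pieces of the drawing: C2 with its groups, the two carbons C6 and C1, and C4 with the former H7. C2-N7 rises to a double bond, and C6-C1 rises to a double bond. The reacting atoms form a ring of six atoms at the transition state: H7, N7, C2, C6, C1 and C4.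

What did the forecaster make of this? The forecaster reasoned that the step must be strongly endothermic, with three single bonds lost against two pi bonds and one new carbon-hydrogen bond. The forecaster thought that the second amino group and the acetyl group would help somewhat, by conjugation with the emerging carbon-nitrogen double bond. Yet the forecaster judged that cleaving two carbon-carbon bonds at once, both taken as unactivated (mistakenly for C2-C6, since C2 bears the acetyl and amino groups), would demand a great deal of distortion. The same should go for moving a hydrogen from nitrogen onto an unactivated carbon. The forecaster pictured a transition state that resembled the products, with the hydrogen well on its way to C4 and both carbon-carbon bonds stretched. The transition state should therefore come late on the path. The forecaster expected C1-C4 to be somewhat shorter than C2-C6 there. It reasoned that the cleavage of C1-C4 was coupled directly to the arrival of the hydrogen, and that C2-C6 was pushed by the formation of the stabilised double bond to nitrogen.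

Now to the calculation, and to the height of the barrier. The level is M06-2X/def2-TZVP//B3LYP-D3(BJ)/def2-SVP in the gas phase and the energies are given in electronic energy, unless something else is named; a barrier is counted from the minimum at the reactant end of the path. On the geometries optimised at B3LYP-D3(BJ)/def2-SVP, the saddle point's and those of the minima on both sides, the barrier in electronic energy above the minimum at the reactant end of the path in the gas phase comes to 85.6 kcal/mol at B3LYP-D3(BJ)/def2-SVP, 99.6 kcal/mol at ωB97M-V/def2-TZVP and 97.3 kcal/mol at M06-2X/def2-TZVP. The blind forecast of 72.0 kcal/mol for the barrier in electronic energy above the minimum at the reactant end of the path at M06-2X/def2-TZVP//B3LYP-D3(BJ)/def2-SVP in the gas phase was 25.3 kcal/mol too low. Between the two ends of the path you also meet a reaction energy in electronic energy between the minima at the two ends of the path at M06-2X/def2-TZVP//B3LYP-D3(BJ)/def2-SVP in the gas phase that comes to 25.9 kcal/mol.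

What does the saddle point look like? It has a single imaginary frequency of 493i cm-1. Take the bond that ties the chain to C2. You start from C2-C6 at 1.55 Å at the reactant end of the path and arrive at C2-C6 at 2.51 Å at the transition state. The forecast of 2.25 Å for C2-C6 was 0.26 Å too short. Now the bond inside the chain: you start from C1-C4 at 1.53 Å at the reactant end of the path and arrive at C1-C4 at 2.32 Å at the transition state. The forecast of 2.15 Å for C1-C4 was 0.17 Å too short. Set side by side, C2-C6 at the transition state, 2.51 Å, is longer than C1-C4, 2.32 Å. And the hydrogen in transit? The optimised structure has C4-H7 at 1.70 Å at the transition state and N7-H7 at 1.08 Å.

How far has each bond come? You need a measure for that, and here by bond order is meant the Wiberg bond order in the IAO basis, by charge the IAO charge, at B3LYP-D3(BJ)/def2-SVP. C2-C6 has made 82% of its change in bond order at the transition state, and C1-C4 has made 62% of its change in bond order. On the hydrogen's side, C4-H7 has made 18% of its change in bond order, and N7-H7 has made 23% of its change in bond order. The hydrogen is thus less far on its way to C4 than the forecaster pictured. Look then at the double bonds in the making: the structure carries a C2-N7 bond order of 1.33 and a C6-C1 bond order of 1.57. Where does the charge go at the receiving carbon? You find C4 with a charge of -0.38 e at the reactant end of the path and C4 with a charge of -0.61 e at the transition state. In the motion across the saddle, C1-C4 makes up 42% of the stretching of the four forming and breaking bonds in the imaginary mode, and C4-H7 makes up 30% of the stretching of the four forming and breaking bonds in the imaginary mode. Follow the whole path and along the path the bonds change in one stage. Along the path N7-H7 and C4-H7 change together. On average the four forming and breaking bonds stand at 46% of their change in bond order at the transition state. The blind forecast that the transition state would be late does not hold: the transition state is central.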